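What happens to the bonds in `N#CC[N:1]=[N+:5]=[N-:2].c1cncc([C:4]#[CH:8])c1>>N#CC[n:1]1[n:5][n:2][c:4](-c2cccnc2)[cH:8]1`, and how far does the barrier of this step depend on the way it is calculated?

Start with the bonds: N1-C8 and N2-C4 have to be made, and no bond in either molecule has to break. As drawn, from left to right, this step is a 1,3-dipolar cycloaddition of an azide to an alkyne. Now take the two molecules in turn, reading each one off the drawing. The azide holds a chain of three nitrogens, N1, N5 and N2. The central N5 carries a formal positive charge and the terminal N2 a formal negative charge. N1, at the other end of the chain, bears a methylene carbon, and that carbon carries a cyano group. In the alkyne, C4 and C8 are joined by a triple bond. C8 is the terminal carbon and bears a hydrogen. C4 bears a pyridine ring, attached at a ring carbon that has one further carbon between it and the ring nitrogen. The new bonds join the two ends of the nitrogen chain to the two alkyne carbons: N1, the substituted end, bonds to C8, the carbon with the hydrogen, and N2, the bare end, bonds to C4, the carbon with the pyridine ring. C8-C4, triple in the alkyne, stands in the product as a bond of the ring. What is new in the product is a five-membered ring of three nitrogens and two carbons, a triazole. On that ring N1 keeps its methylene carbon with the cyano group, C4 keeps the pyridine ring and C8 keeps its hydrogen, while N5 and N2 bear no substituent.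

Gas phase, electronic energies, barriers from the separated molecules; the geometries come from B3LYP-D3(BJ)/def2-SVP. Between M06-2X/def2-TZVP and ωB97M-V/def2-TZVP this step's barrier moves by -2.7 kcal/mol: from 22.3 kcal/mol to 19.6 kcal/mol. That move has a median of -2.7 kcal/mol in its class (125 steps computed alike) and runs from -3.2 kcal/mol to -2.3 kcal/mol in eight of ten: this step lies inside that span. In eight of ten or more of these steps the class's median, added to the barrier at M06-2X/def2-TZVP, gave the barrier at ωB97M-V/def2-TZVP to within 0.5 kcal/mol: on a next step of the class computed alike allow for that much. For this step too the sum came within the allowance: 19.6 kcal/mol, 0.0 kcal/mol from its barrier at ωB97M-V/def2-TZVP.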